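Take this step: `[H]/N=[CH:1]/C.N/[N:3]=[CH:7]/[OH:6]>>[H]/N=[C:1](/C)[N:3](N)[CH:7]=[O:6].[H][H]`. Read it as a list of bonds you have to make and break. H1-H6 forms and C1-N3 forms, while C1-H1 breaks and O6-H6 breaks. C7-N3 drops to a single bond, and C7-O6 rises to a double bond. What do you end up with? H1 and H6 leave as one molecule, and C1 keeps its nitrogen and its methyl group and takes on N3, which still carries its amino nitrogen.

Where do all these changes meet? At the saddle point the reacting atoms form a ring of six atoms: C1, N3, C7, O6, H6 and H1. That saddle point and the minima on both sides were optimised at B3LYP-D3(BJ)/def2-SVP, and each of the three other levels you will meet is a single point on those geometries. So how high is the barrier, and how far does the number differ from level to level?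

Unless something else is named, an energy here is an electronic energy at B3LYP-D3(BJ)/def2-SVP in the gas phase, and a barrier is counted from the separated molecules. Take the shifts one at a time, beginning with the nearest name: going from B3LYP-D3(BJ)/def2-SVP to B3LYP/def2-SVP//B3LYP-D3(BJ)/def2-SVP, in electronic energy in the gas phase, raises the barrier, counted from the separated molecules, by 6.3 kcal/mol. Next on your list, going from B3LYP-D3(BJ)/def2-SVP to M06-2X/def2-TZVP//B3LYP-D3(BJ)/def2-SVP, in electronic energy in the gas phase, raises the barrier, counted from the separated molecules, by 9.1 kcal/mol. And for the final level, going from B3LYP-D3(BJ)/def2-SVP to ωB97M-V/def2-TZVP//B3LYP-D3(BJ)/def2-SVP, in electronic energy in the gas phase, raises the barrier, counted from the separated molecules, by 8.9 kcal/mol.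

What are the barriers themselves? Your reference point is a barrier of 41.4 kcal/mol in electronic energy above the separated molecules at B3LYP-D3(BJ)/def2-SVP in the gas phase. Beside it stands a barrier of 47.6 kcal/mol in electronic energy above the separated molecules at B3LYP/def2-SVP//B3LYP-D3(BJ)/def2-SVP in the gas phase. The third entry is a barrier of 50.4 kcal/mol in electronic energy above the separated molecules at M06-2X/def2-TZVP//B3LYP-D3(BJ)/def2-SVP in the gas phase. The fourth entry is a barrier of 50.3 kcal/mol in electronic energy above the separated molecules at ωB97M-V/def2-TZVP//B3LYP-D3(BJ)/def2-SVP in the gas phase.

And the two sides of the equation? Go through the levels once more, in the same order. You start from a reaction energy in electronic energy between the separate, relaxed molecules of the two sides at B3LYP-D3(BJ)/def2-SVP in the gas phase that comes to -9.3 kcal/mol. Then you have a reaction energy in electronic energy between the separate, relaxed molecules of the two sides at B3LYP/def2-SVP//B3LYP-D3(BJ)/def2-SVP in the gas phase that comes to -5.2 kcal/mol. The third entry is a reaction energy in electronic energy between the separate, relaxed molecules of the two sides at M06-2X/def2-TZVP//B3LYP-D3(BJ)/def2-SVP in the gas phase that comes to -5.2 kcal/mol. The fourth entry is a reaction energy in electronic energy between the separate, relaxed molecules of the two sides at ωB97M-V/def2-TZVP//B3LYP-D3(BJ)/def2-SVP in the gas phase that comes to -4.6 kcal/mol.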